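`C[C:4]1=[C:7](Oc2ccccc2)[CH2:11][CH:1]=[CH:3][CH2:6]1`

C4 carries a methyl group and is bonded to the reacting carbon C6; C7 carries a phenoxy group and is bonded to the reacting carbon C11. The step as drawn is `C[C:4]1=[C:7](Oc2ccccc2)[CH2:11][CH:1]=[CH:3][CH2:6]1>>C[c:4]1[c:7](Oc2ccccc2)[cH:11][cH:1][cH:3][cH:6]1.[H][H]`.

The step drawn here, read from left to right, is a loss of dihydrogen from a cyclohexa-1,4-diene to an arene.

What stands on each side? The left side is the single molecule `CC1=C(Oc2ccccc2)CC=CC1`, a six-membered carbon ring with the phenoxy and methyl groups on neighbouring ring carbons. The right side holds two molecules: the arene `Cc1ccccc1Oc1ccccc1` and dihydrogen, `[H][H]`.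

Which bonds are new, and which are gone? H11-H6 is the new bond, between a hydrogen that stood on C11 and a hydrogen that stood on C6. H11-C11 and C6-H6 are the two bonds that are gone.

What are the two reacting carbons? C11 and C6 are both methylene carbons on the left and each bears one hydrogen on the right. Two ring atoms lie between them on either path round the ring: C7 and C4 on one, C1 and C3 on the other.

How are the ring bonds drawn? On the left, C11-C7, C11-C1, C4-C6 and C6-C3 are single, and C7-C4 and C3-C1 are double. On the right, each of these is a ring bond of the arene.

Only the level of the energy changes: the geometries are those of B3LYP-D3(BJ)/def2-SVP; the comparison is of electronic energies in the gas phase; by reaction energy is meant the difference between the separate, relaxed molecules of the two sides. This step's reaction energy is 0.3 kcal/mol at B3LYP-D3(BJ)/def2-SVP and 3.2 kcal/mol at ωB97M-V/def2-TZVP, a shift of +2.9 kcal/mol. Among the 117 steps counted for this class, the median shift is +2.7 kcal/mol and eight of ten fall between +2.3 kcal/mol and +3.5 kcal/mol; this step is among those counted and lies inside that span. For a further step in this class, the estimate of the reaction energy at ωB97M-V/def2-TZVP is the value at B3LYP-D3(BJ)/def2-SVP plus 2.7 kcal/mol, usually to within 0.8 kcal/mol, as far as that span reaches from the median; what the margin covers is the shift's spread among the counted steps, not the error of either level. This step by the rule: 0.3 kcal/mol plus 2.7 kcal/mol comes to 3.0 kcal/mol; the calculation at ωB97M-V/def2-TZVP has 3.2 kcal/mol, a gap of 0.2 kcal/mol, inside the margin.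

How often such an estimate holds was counted on some computed cases of the class; for further cases it may hold less often.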